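The aziridine in `C[CH2:5][N:8]1[CH2:7][C@H:3]1CO>>C[CH2:5][CH2:7]/[N:8]=[CH:3]/CO` carries an ethyl group on its nitrogen, N8, and a hydroxymethyl group on the ring carbon C3, and the ring's other carbon, C7, is a plain methylene. The bonds that change in this step: a carbon-carbon bond forms, a carbon-carbon bond breaks, a carbon-nitrogen bond breaks and a carbon-nitrogen single bond becomes a double bond; the members of its class, steps that start from one molecule, drawn from two public data sets and recomputed here, share this pattern. Of a structure only the changing bonds, and which of them have an atom in common, decide on membership; 10 non-hydrogen atoms is the largest member's size.

The reactant is a ring of three atoms: N8, C7 and C3. N8 has three bonds to carbon, one to the methylene carbon C5 of the ethyl group and one to each ring carbon. C3 holds one hydrogen beside the hydroxymethyl group, C7 holds two hydrogens, and C5 holds two hydrogens and the methyl end of the ethyl group. In this step C5-N8 breaks and C5-C7 forms. The ring opens where C7-C3 breaks, and N8-C3 rises to a double bond. At the saddle point the reacting atoms C5, C7, C3 and N8 form a ring of four atoms. The product is an open-chain imine with a propyl group on nitrogen, built from the ethyl group and C7. C5 now bears C7, the methyl group and two hydrogens; C7 bears C5, N8 and two hydrogens. N8 bears C7 and its double bond to C3, and C3 bears one hydrogen and the hydroxymethyl group.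

Measured from the minimum at the reactant end of the path, the two barriers share one level, B3LYP-D3(BJ)/def2-SVP, which also gave geometries and harmonic frequencies; the gas counts as ideal, 1 atm, 298.15 K; in this class one molecule passes through the saddle point. Three terms lead from the electronic barrier to the free energy of activation: zero-point energy, thermal enthalpy, and minus the temperature times the entropy, each as a change. In electronic energy the barrier is 93.3 kcal/mol, in free energy 91.1 kcal/mol: this step's correction comes to -2.2 kcal/mol. 151 of this class's steps give a median correction of -3.0 kcal/mol; their middle four fifths span -4.1 kcal/mol to -1.5 kcal/mol; the step told here lies inside that range. A margin of 1.5 kcal/mol around the electronic barrier less 3.0 kcal/mol took in at least four in five of these steps: keep it for a further step. Here: 93.3 kcal/mol less 3.0 kcal/mol leaves 90.3 kcal/mol, against 91.1 kcal/mol computed: 0.8 kcal/mol apart, inside the margin.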